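`O=C[C@H:5](O)[C:4]#[N:8]`

Looking at C5: it bears one hydrogen, a hydroxyl group, a formyl group and the cyano carbon C4, and C4 is triple-bonded to N8. As drawn: `O=C[C@H:5](O)[C:4]#[N:8]>>O=C[C@H:5](O)[N+:8]#[C-:4]`. A carbon-nitrogen bond forms and a carbon-carbon bond breaks: this pattern the step shares with the other members of its class, steps that start from one molecule, all from two public data sets, all recomputed at one level. The sorting looks at the changing bonds and at which of them share an atom, at nothing beyond in the molecule; the members hold up to 10 non-hydrogen atoms.

The reactant is a small open chain of six non-hydrogen atoms. Three of them are carbons in a row: C4, C5 and the formyl carbon. The other three are N8, the hydroxyl oxygen and the formyl oxygen. The four groups on C5 are all different, and the drawing marks C5 as a stereocentre. C4 has two bonding partners, C5 and N8, while N8 has C4 alone. No atom of the reactant carries a formal charge.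

Two bonds change: C5-C4 breaks and C5-N8 forms. These two bonds share C5, and their other ends, C4 and N8, are the two atoms of the triple bond. The product is an isomer of the reactant. New in it are the C5-N8 bond, a formal plus charge on N8 and a formal minus charge on C4, which now has N8 as its one bonding partner, making the group on C5 an isocyano group.

In this class one molecule passes through the saddle point; level, geometries and harmonic frequencies: B3LYP-D3(BJ)/def2-SVP, gas phase; both barriers count from the minimum at the reactant end of the path. At absolute zero the vibrations still hold energy, the zero-point energy; its change up to the saddle point corrects the electronic barrier. -1.4 kcal/mol: that is the correction of this step, whose barrier is 50.9 kcal/mol in electronic energy and 49.5 kcal/mol with zero-point energy. Over 250 counted steps of the class: a median correction of -2.1 kcal/mol, -3.1 kcal/mol to -1.7 kcal/mol for four in five; this step's correction lies over that range. A margin of 1.0 kcal/mol around the electronic barrier less 2.1 kcal/mol took in at least four in five of these steps: keep it for a further step. Checked on this step itself: 48.8 kcal/mol from the rule, 49.5 kcal/mol from the calculation, a distance of 0.7 kcal/mol, inside the margin; the margin is the greater distance from the median to an end of the range, so a step past the end nearer the median may still fall inside it.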